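Begin with the drawn reaction: `C1(C(=O)S[C@](C[C:4]#[CH:7])(C)C=1O)C.c1(ccc(cc1)F)C[N:5]=[N+:6]=[N-:3]>>c1cc(F)ccc1C[n:5]1[c:4]([cH:7][n:3][n:6]1)C[C@@]1(C)C(O)=C(C(S1)=O)C`. This is a cycloaddition of an azide to a terminal alkyne that gives the 1,5-triazole.

What can be read off these structures? In the substrate, C7 is the terminal alkyne carbon and bears one hydrogen, while C4 is joined to a methylene group that links it to the sulfur ring. In the fluorobenzyl azide, N5 carries the benzylic carbon, N3 is the terminal nitrogen and N6 stands between them. The new bonds are C7-N3 and C4-N5, and they close the triazole ring of the product. What has to be known now is the height of the barrier and the distances across the transition state.

What can be reasoned from the drawings? The forecaster had the structures, the changing bonds, the method and what was asked, and no number. The forecaster judged the alkyne to be unactivated, since a methylene group stood between it and the ring. It thought the ring should exert only a weak inductive effect. The forecaster assumed that the fluorobenzyl group would act as a simple alkyl-like substituent, with the fluorine too remote to matter. It expected the barrier to resemble that of a simple alkyl azide with a plain alkyne, dominated by the cost of bending both partners. It reasoned that weak binding between the partners would add to this, because that stabilisation would be lost at the transition state. The forecaster expected the orientation with both substituted centres facing each other to add somewhat more. The forecaster reasoned that contact between the benzyl group on N5 and the methylene group on C4 would hold the C4-N5 bond back. N3 should meet the unsubstituted C7 freely, so the C7-N3 bond should run ahead.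

Which numbers can test this reasoning? The neural network potential OrbMol v2 provided both geometries and energies. The potential aims to copy ωB97M-V/def2-TZVPD. A small network trained on related steps at the potential's target DFT level corrected geometries and energies alike. Throughout, counting starts at the complex of the two partners, in gas-phase electronic energy.

What is the energy balance of the step? The step carries a -69.8 kcal/mol reaction energy, from the first minimum to the last. How high is the climb, though? The step faces a 24.0 kcal/mol barrier. The blind guess of 23.0 kcal/mol for the barrier was 1.0 kcal/mol too low. Only one starting conformer and arrangement of the partners was followed.

An energy says nothing about the bonds themselves. GFN2-xTB supplied charges and Wiberg bond orders. What remains of the old multiple bonds at the saddle point? The alkyne link shows a bond order of 2.57 for C7-C4 at the saddle point, and the azide has a bond order of 1.47 for N5-N6 beside a bond order of 2.06 for N6-N3. And the new bonds? The calculation assigns a bond order of 0.30 for C7-N3 and a bond order of 0.25 for C4-N5. Has charge moved between the partners? The substrate has given up electron density at the transition state, and the fluorobenzyl azide has taken up electron density at the transition state.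

What do the new bonds look like in the finished ring? The triazole has C7-N3 measuring 1.36 Å at the product end and C4-N5 at 1.35 Å at the product end of the path.

That leaves the distances across the saddle point. The optimised structure shows C7-N3 measuring 2.11 Å in the transition state. The guess of 2.07 Å for C7-N3 proved 0.04 Å too short. Its counterpart comes with C4-N5 at 2.15 Å in the transition state. The guess of 2.22 Å for C4-N5 came out 0.07 Å too long.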